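I start with what is drawn. One reactant is `FC(F)[C:2]#[N+:6][S-:8]`, with a difluoromethyl group on C2. Its counterpart in the other member is `[CH:2]#[N+:6][S-:8]`, with a hydrogen on C2. In both, N6 stands between C2 and S8. Both meet the same six-membered ring ketone, `C[C:9]1=[CH:3]CCCC1=O`. In that ring C9 bears the methyl group and is bonded to the carbonyl carbon. C3 is the double-bond neighbour of C9 and bears one hydrogen. C2-C3 forms. S8-C9 forms. C3-C9 drops to a single bond, and C2-N6 drops to a double bond. So the varied group stands directly on an atom that gains a bond. The two fluorines sit on the carbon attached to C2, and neither is bonded to a reacting atom.

Before any number, I ask what one would expect from these drawings. The forecaster pictured the difluoromethyl group pushed toward the ring as C2 and C3 approach. It expected a penalty from that. The forecaster reasoned that the group would pull density out of the dipole and lower both of its frontier orbitals. That should weaken the leading interaction, from the filled orbitals of the dipole into the empty orbital of the enone. The forecaster judged that any gain from the empty orbital of the dipole would stay in the background. It concluded that the hydrogen member would have the lower barrier, and it guessed a figure for the gap.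

The level is ωB97M-V/def2-TZVP//B3LYP-D3(BJ)/def2-SVP in the gas phase and the energies are given in electronic energy, unless something else is named; a barrier is counted from the separated molecules. On the direction of the effect: the blind forecast that the hydrogen member would have the lower barrier does not hold: the barrier in electronic energy above the separated molecules at ωB97M-V/def2-TZVP//B3LYP-D3(BJ)/def2-SVP in the gas phase for the hydrogen member, 8.4 kcal/mol, is higher than that for the difluoromethyl member, 4.4 kcal/mol. The blind forecast of 1.5 kcal/mol for the gap by which the hydrogen member would lie below the other, both barriers taken in electronic energy above the separated molecules at ωB97M-V/def2-TZVP//B3LYP-D3(BJ)/def2-SVP in the gas phase, came out 5.5 kcal/mol too large. In the calculation, the barrier in electronic energy above the separated molecules at ωB97M-V/def2-TZVP//B3LYP-D3(BJ)/def2-SVP in the gas phase of the difluoromethyl member lies 4.0 kcal/mol below that of the hydrogen member.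

Now I look at each transition state. By bond order is meant the Wiberg bond order in the IAO basis, by charge the IAO charge, at B3LYP-D3(BJ)/def2-SVP. The transition state is early in both members. I take the bonds one at a time. The varied group stands on C2. The bond to ask about now is C2-C3. The optimised structures have 2.21 Å for C2-C3 and 3.02 Å for S8-C9 at the transition state of the difluoromethyl member, against 2.20 Å for C2-C3 and 2.95 Å for S8-C9 at the transition state of the hydrogen member. The two members are about the same in the C2-C3 distance, the charge on S8, the charge on C3 and the charge on C9, all at the transition state.

Now S8-C9, at the sulfur end of the dipole. S8-C9 at the transition state of the difluoromethyl member, 3.02 Å, is longer than that bond at the transition state of the hydrogen member, 2.95 Å.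

I go back to the atom that carries the group. The charge on C2 at the transition state of the hydrogen member, -0.05 e, is more negative than that at the transition state of the difluoromethyl member, 0.05 e.

Where does each step end? The reaction energy in electronic energy between the separate, relaxed molecules of the two sides at ωB97M-V/def2-TZVP//B3LYP-D3(BJ)/def2-SVP in the gas phase for the difluoromethyl member, -56.6 kcal/mol, is lower than that for the hydrogen member, -48.0 kcal/mol.

One more pair of barriers remains. The barrier in electronic energy above the separated molecules at B3LYP-D3(BJ)/def2-SVP in the gas phase for the hydrogen member, 2.6 kcal/mol, is higher than that for the difluoromethyl member, -2.5 kcal/mol.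

How does the barrier go with the S8-C9 distance at the transition state?

In this pair the lower barrier in electronic energy above the separated molecules at ωB97M-V/def2-TZVP//B3LYP-D3(BJ)/def2-SVP in the gas phase goes with the longer S8-C9 distance at the transition state.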